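`COc1ccc(/[CH:2]=[CH:7]/[CH2:8][S@@:6](C)=[O:1])cc1`

On the reacting atoms of this step, as drawn, sit a para-methoxyphenyl ring at C2 and a methyl group at S6: `COc1ccc(/[CH:2]=[CH:7]/[CH2:8][S@@:6](C)=[O:1])cc1>>COc1ccc([C@@H:2]([CH:7]=[CH2:8])[O:1][S:6]C)cc1`. As drawn, from left to right, this step is a [2,3]-sigmatropic rearrangement of an allylic sulfoxide or selenoxide (the Mislow-Evans type). The reactant is a sulfoxide whose sulfur, S6, is a stereocentre as drawn and carries three partners: the methyl group, the oxygen O1 and the methylene carbon C8. C8 is bonded to C7, and C7 and C2 share a trans double bond, with one hydrogen on each of these two alkene carbons. The product is a sulfenate ester in which O1 links C2 to S6. There C2 is a stereocentre, bearing a hydrogen, the aromatic ring, O1 and a vinyl group made up of C7 and the terminal methylene carbon C8. Between the two structures, C2-O1 forms and C8-S6 breaks. C7-C8 rises to a double bond, C2-C7 drops to a single bond, and S6-O1 drops to a single bond. At the saddle point the reacting atoms form a ring of five atoms. Each barrier stands above the reactant at its lowest located minimum; every barrier here is an electronic energy at B3LYP-D3(BJ)/def2-SVP; every structure stays as optimised in the gas phase; a solvent model changes the energy alone. The barrier of this step is 12.4 kcal/mol in the gas phase, 15.2 kcal/mol in a conductor-like polarizable continuum model of acetonitrile; that makes a shift of +2.8 kcal/mol. With 157 steps of this class counted, eight of ten shifts lie from +1.9 kcal/mol to +3.4 kcal/mol, around a median of +2.8 kcal/mol; this step is one of the counted; it lies within that span. For a further step that belongs to this class, add 2.8 kcal/mol to the value in the gas phase, and the result estimates that step's barrier in the conductor-like model of acetonitrile, plus or minus 0.9 kcal/mol (so far does the span reach from its median); the margin takes up the spread of the shift: how near a continuum model comes to a real solvent is another matter. For the step at hand, 12.4 kcal/mol plus 2.8 kcal/mol gives 15.2 kcal/mol, the very value computed in the conductor-like model of acetonitrile, to the tenth; with nothing added the gap would be 2.8 kcal/mol. With the geometries unchanged, a better level, ωB97M-V/def2-TZVP, gives this step a gas-phase barrier of 25.9 kcal/mol.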